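In `Cl[C:6]#[N+:2][O-:5].CO[C@H](C)[CH:7]=[O:1]>>CO[C@H](C)[C@H:7]1[O:5][N:2]=[C:6](Cl)[O:1]1`, the bonds to be made are C6-O1 and O5-C7, and what gives way is part of the multiple bonds C6-N2 and O1-C7. As drawn, from left to right, this step is a 1,3-dipolar cycloaddition of a nitrile oxide to a carbonyl group. One reactant, `[O-:5][N+:2]#[C:6]Cl`, is a nitrile oxide: C6 bears the chlorine and is triply bonded to N2, which carries a formal positive charge, while O5, bonded to N2, carries a formal negative charge. The other reactant, `CO[C@H](C)[CH:7]=[O:1]`, is an aldehyde: C7 bears one hydrogen and is doubly bonded to O1, and its remaining neighbour is a stereocentre that carries a methoxy group and a methyl group. The product, `CO[C@H](C)[C@H:7]1[O:5][N:2]=[C:6](Cl)[O:1]1`, is a neutral five-membered ring made up of C7, O5, N2, C6 and O1, with two ring oxygens and one ring nitrogen. C6-N2 drops to a double bond, and O1-C7 drops to a single bond. The two formal charges of the nitrile oxide are gone. In the ring, C6 bears the chlorine and is singly bonded to O1. C7 is drawn as a new stereocentre, bearing its hydrogen, O1, O5 and the carbon with the methoxy group. The geometries come from B3LYP-D3(BJ)/def2-SVP and stay the same at both levels; by reaction energy is meant the difference between the separate, relaxed molecules of the two sides; the comparison is of electronic energies in the gas phase. From B3LYP-D3(BJ)/def2-SVP to B3LYP-D3(BJ)/def2-TZVP this step's reaction energy goes from -42.5 kcal/mol to -38.7 kcal/mol: a shift of +3.8 kcal/mol. Among the 73 steps counted for this class, the same change of level shifts the reaction energy by +3.9 kcal/mol in the median, by +2.8 kcal/mol to +4.9 kcal/mol in eight of ten; this step is among those counted and lies inside that span. As to a further step of the class, add 3.9 kcal/mol to the value at B3LYP-D3(BJ)/def2-SVP, and the result estimates that step's reaction energy at B3LYP-D3(BJ)/def2-TZVP, allowing 1.1 kcal/mol, that span's farthest reach from its median; the margin is on the shift between the two levels alone, not on how accurate either level is. For this step the rule yields -42.5 kcal/mol plus 3.9 kcal/mol, that is -38.6 kcal/mol, where B3LYP-D3(BJ)/def2-TZVP gives -38.7 kcal/mol; the difference, 0.1 kcal/mol, is inside the margin. For steps of this kind the more reliable ωB97M-V/def2-TZVP puts the reaction energy about 12 kcal/mol lower than B3LYP-D3(BJ)/def2-TZVP does, which would make it about -51 kcal/mol for this step.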